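In the step `C[C:2](C(F)(F)F)=[CH2:1].C1CC1[C:3](=[O:6])[O:7][OH:4]>>C[C@:2]1(C(F)(F)F)[CH2:1][O:4]1.C1CC1[C:3]([OH:6])=[O:7]`, what does each molecule become, and which bonds between the named atoms are new or gone?

The alkene has a C1-C2 double bond: C2 carries a methyl group and a trifluoromethyl group, and C1 is a methylene end. In the other molecule, a cyclopropyl group sits on the carbonyl carbon C3, which bears the carbonyl oxygen O6 and the single-bonded oxygen O7; O7 is joined to O4, and O4 carries H4.

As drawn, from left to right, this step is an epoxidation of an alkene by a peracid (the Prilezhaev reaction).

The product side holds an epoxide and cyclopropanecarboxylic acid. The epoxide ring is made up of C1, C2 and O4. C2 now bears four different groups and is drawn with one configuration. O4 passes from the peracid to the alkene: C1-O4 and C2-O4 are new bonds, and O4-O7 breaks. C1-C2 drops to a single bond. H4 passes from O4 to O6: O4-H4 breaks, and H4-O6 is a new bond. In the acid, O7 is the carbonyl oxygen and O6 the hydroxyl oxygen: O7-C3 rises to a double bond, and C3-O6 drops to a single bond.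

The two levels differ in how the energy is computed, not in the structures: the geometries are those of B3LYP-D3(BJ)/def2-SVP; by reaction energy is meant the difference between the separate, relaxed molecules of the two sides; the energies are electronic, in the gas phase. The reaction energy of this step is -47.9 kcal/mol at B3LYP-D3(BJ)/def2-SVP, -49.6 kcal/mol at ωB97M-V/def2-TZVP: a shift of -1.7 kcal/mol. Over 503 counted steps of this class, shifts run from -2.8 kcal/mol to -1.4 kcal/mol in eight cases of ten, with a median of -2.0 kcal/mol; this step, one of those counted, lies inside that span. As to a further step of the class, take 2.0 kcal/mol off its reaction energy at B3LYP-D3(BJ)/def2-SVP to estimate the one at ωB97M-V/def2-TZVP, allowing 0.8 kcal/mol, as far as that span reaches from the median; the margin tells how well the one level can stand in for the other in this class, not how accurate either is. This step by the rule: -47.9 kcal/mol less 2.0 kcal/mol comes to -49.9 kcal/mol; at ωB97M-V/def2-TZVP the calculation gives -49.6 kcal/mol; the two values lie 0.3 kcal/mol apart, inside the margin.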